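Which bonds change in `O=[C:9]=[C:5](Cl)Cl.CC(C)OC[C:4]#[CH:2]>>CC(C)OC[C:4]1=[CH:2][C:5](Cl)(Cl)[C:9]1=O`, and what barrier does this step have? As drawn, from left to right, this step is a [2+2] cycloaddition of a ketene with an alkyne to a cyclobutenone.

C5-C2 and C9-C4 are the two bonds to be made, and no bond has to be broken outright: C5-C9 drops to a single bond and C4-C2 drops to a double bond. One molecule is dichloroketene: C9 carries the oxygen through a double bond and is doubly bonded to C5, and C5 carries two chlorine atoms. The other is a terminal alkyne: C2 carries one hydrogen, and C4 carries a methylene group, which is joined through an ether oxygen to an isopropyl group. The two molecules are paired as drawn with the chlorine-bearing C5 on the hydrogen-bearing C2, and the carbonyl carbon C9 on C4, the alkyne carbon with the ether side chain. What is new in the product is a four-membered carbon ring, in which C9 is a ring ketone carbon and C5 a ring carbon with two chlorine atoms.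

Counted from the separated molecules: electronic energies, gas phase, geometries from B3LYP-D3(BJ)/def2-SVP throughout. At M06-2X/def2-TZVP this step's barrier is 17.7 kcal/mol, at ωB97M-V/def2-TZVP 17.8 kcal/mol: a move by +0.1 kcal/mol. Computed alike, 102 steps of its class show a median move of -0.8 kcal/mol; between -1.5 kcal/mol and 0.0 kcal/mol fall eight of ten moves: this step lies over the upper end of that span. For a next step computed alike, put the ωB97M-V/def2-TZVP barrier at the M06-2X/def2-TZVP barrier plus the class's median, allowance 0.8 kcal/mol: no fewer than eight of ten counted steps lay within the allowance. Left as they are, this step's two barriers are 0.1 kcal/mol apart; after the median is added the sum, 16.9 kcal/mol, stands 0.9 kcal/mol away, outside the allowance; here the barrier at M06-2X/def2-TZVP taken as it is lies nearer than the sum. This step is not among the 102 steps counted.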